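`[O:1]=[C:6]([NH:5][c:2]1nn2c(cccc2-c2ccc(OC)cc2)[n:3]1)[CH2:4]C`

We begin at the board with the rings: a six-membered ring and a five-membered ring fused along a shared carbon-nitrogen edge, with three nitrogens in the five-membered ring, and a methoxyphenyl ring joined by a single bond to the six-membered ring, at the carbon beside the shared nitrogen. C2 sits between two ring nitrogens and bonds to the amide nitrogen N5, which carries H5 and bonds to C6; C6 carries O1 and, through C4, an ethyl chain.

`[O:1]=[C:6]([NH:5][c:2]1nn2c(cccc2-c2ccc(OC)cc2)[n:3]1)[CH2:4]C`

We put our marker on C6-N5. The motion is a turn around the bond from carbon to nitrogen in an N-aryl amide. We take our numbers from one place. The origin of both geometries and energies is a neural network potential named OrbMol v2.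

The forecaster began with the arrangement: at the start C2 lay on the side of O1 with H5 pointing away, and the end form turned the fused rings toward the ethyl side, next to C4. The barrier, it reasoned, came from breaking the overlap between the lone pair on N5 and the carbonyl at C6, an overlap already weaker than in a simple alkyl amide because the electron-poor triazole ring also drew on that lone pair. At the saddle N5 could pyramidalise or keep donating into the ring, which partly offset the loss and put the barrier a little below that of a plain anilide. The ring nitrogens on both sides of C2 mattered too: O1 faced a ring nitrogen lone pair in the start form, a mild repulsion that raised the start, whereas in the end form those lone pairs faced the hydrogens on C4 at little cost. The methoxyphenyl group sat too far away to count. The end form, it concluded, stayed higher, by a smaller margin than for an anilide. The C6-N5 axis was to stretch at the saddle as its partial double-bond character went.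

We turn to the calculation. The potential was built to copy ωB97M-V/def2-TZVPD. We start with the energies. Energies are gas-phase electronic energy, measured from the starting form, unless said otherwise. We find a 10.6 kcal/mol barrier in electronic energy. The barrier belongs to one starting conformer. The forecast of 13.0 kcal/mol for the barrier in electronic energy was 2.4 kcal/mol too high. Thermal terms give a barrier of 10.5 kcal/mol in free energy at 298 K, Grimme's treatment of low modes. We also read a barrier of 13.6 kcal/mol in electronic energy for the way back. Counted from the start, the final form is 3.0 kcal/mol lower in electronic energy. The guess for end minus start in electronic energy, 1.5 kcal/mol, was 4.5 kcal/mol too high. In free energy at 298 K, end minus start is -2.7 kcal/mol.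

We move to the geometry. The side of O1 is held by C2 in the first minimum and by H5 in the second minimum. At the transition state the torsion angle O1-C6-N5-H5 comes to 74°; it is about 170° in the first minimum and about 0° in the second minimum. In the first minimum the torsion angle O1-C6-N5-C2 is about 0°, at the transition state -58°, in the second minimum about 180°. At the saddle point C2 and H5 straddle the carbonyl plane and lean toward O1. C6-N5 measures 1.46 Å at the saddle, against 1.38 Å in the first minimum and 1.39 Å in the second minimum. On the axis at the transition state the forecaster gave 1.44 Å, which is 0.02 Å too short. At the transition state the angle sum at N5 comes to about 340°; it is 360° in the first minimum and 360° in the second minimum. C6-O1 passes from 1.21 Å through 1.20 Å in the transition state to 1.21 Å. C6-C4 is 1.52 Å in the first minimum, 1.50 Å in the transition state and 1.51 Å in the second minimum. N5-C2 turns as well on the way. The tilt about N5-C2, counted from flat, moves from about 15° through about 30° at the transition state to about 5°. Just one of the two paths over the top was calculated.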